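Take the groups drawn around the reacting atoms in `C=CO[C@H:4]([CH:11]=[CH2:7])[O:1][c:10]1cc[cH:5][cH:8][cH:9]1>>C=CO/[CH:4]=[CH:11]\[CH2:7][C@@H:9]1[C:10](=[O:1])C=C[CH:5]=[CH:8]1`. As drawn, from left to right, this step is a Claisen-type [3,3]-sigmatropic rearrangement of an allyl vinyl or allyl aryl ether, sulfide or amine. The reactant is built around C4, which bears one hydrogen, a vinyloxy group, a vinyl group made up of C11 and C7, and the phenoxy oxygen O1. C4 is also the one stereocentre drawn in the reactant. Beyond O1 lies the benzene ring, attached through C10. C9 is a ring carbon next to C10 and bears a hydrogen; C8 stands beside C9, and C5 stands beside C8, opposite C10. C7 is the methylene end of the vinyl group. Read along the chain C7, C11, C4, O1, C10, C9: six atoms, with a double bond at the C7 end and a bond of the benzene ring at the C9 end. Two bonds are made or broken: C9-C7 forms and O1-C4 breaks. Along the chain, C10-O1 rises to a double bond and C4-C11 rises to a double bond, while C9-C10 drops to a single bond and C11-C7 drops to a single bond. Around the ring, C9-C8 drops to a single bond and C8-C5 rises to a double bond. The product carries, in place of the benzene ring, a six-membered ring ketone with O1 as its carbonyl oxygen and two carbon-carbon double bonds in the ring. C9 now bears one hydrogen and the new side chain through C7, a methylene link, and is the stereocentre drawn in the product. C4 bears one hydrogen and the vinyloxy group, and is double-bonded to C11. Electronic energies in the gas phase, barriers from the reactant at its lowest located minimum; both levels on geometries from B3LYP-D3(BJ)/def2-SVP. The path computed for this step runs through the boat saddle point. This step's barrier reads 36.7 kcal/mol at B3LYP/def2-SVP and 33.8 kcal/mol at B3LYP-D3(BJ)/def2-SVP, a move by -2.9 kcal/mol. Of its class 2,091 steps are computed alike: for them that move has a median of -3.3 kcal/mol, and eight of ten lie between -5.2 kcal/mol and -1.6 kcal/mol: this step lies inside that span. Add the class's median to a barrier at B3LYP/def2-SVP: in eight of ten or more of these steps the sum lay within 1.9 kcal/mol of the barrier at B3LYP-D3(BJ)/def2-SVP; on a next step of the class allow for as much. This step's own sum, 33.4 kcal/mol, misses its barrier at B3LYP-D3(BJ)/def2-SVP by 0.4 kcal/mol: within the allowance.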